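`C[C:5](=[O:8])[C:4](C)=[CH2:6]>>C[C:5]1=[C:4](C)[CH2:6][O:8]1`

The bonds that change can be read off the two drawings. On the left stands an open chain: a ketone whose carbonyl carbon C5 carries a methyl group and is joined to C4, and C4 carries a methyl group of its own and a terminal methylene group, C6. On the right the oxygen O8 is joined to C6, and a ring of four atoms stands there. One new bond, C6-O8, forms. C4-C6 drops to a single bond, C5-C4 rises to a double bond, and C5-O8 drops to a single bond. At the transition state the reacting atoms C6, C4, C5 and O8 form a ring of four atoms.

Reactant end of the path, transition state, product end: in that order, the Wiberg orders (IAO basis, at B3LYP-D3(BJ)/def2-SVP) of the bonds that change: C6-O8 0.07, 0.56, 0.92; C4-C6 1.87, 1.29, 1.00; C5-C4 1.00, 1.43, 1.72; C5-O8 1.84, 1.35, 1.02.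

Each of the four bonds joins two neighbours in that ring, and every one of the four labelled atoms belongs to two of the changing bonds. The two methyl groups stay on C4 and C5 throughout, and the two hydrogens stay on C6.

Reactant end of the path, transition state, product end: in that order, the labelled atoms' IAO charges, at B3LYP-D3(BJ)/def2-SVP, in e: C6 -0.24, -0.06, -0.03; C4 -0.04, -0.13, -0.11; C5 0.37, 0.29, 0.21; O8 -0.41, -0.43, -0.39.

C6 is the methylene carbon at the open end of the chain, joined in the left drawing to C4 alone among the heavy atoms and in the right drawing to O8 as well. In the calculation, among the labelled atoms C6 has become more positive by 0.18 e on the way to the transition state, more than any other.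

The other three labelled atoms are the methyl-bearing carbon C4, the carbonyl carbon C5 and the oxygen O8, which becomes the ring oxygen of the right drawing. Over the whole path from the open chain to the closed ring, most of the shift in charge on the labelled atoms is done by the transition state.

What remains is the climb from the open-chain ketone to the point where C6 and O8 meet. For this ring closure the calculation gives a barrier of 54.4 kcal/mol in electronic energy above the minimum at the reactant end of the path at ωB97M-V/def2-TZVP//B3LYP-D3(BJ)/def2-SVP in the gas phase.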